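I start with what is drawn. One molecule is `Br[c:7]1o[cH:3][cH:4][cH:8]1`: a furan ring with bromine on C7, right beside the ring oxygen. The other carbon beside that oxygen, C3, carries only hydrogen. The second molecule is `CCC(=O)/[CH:6]=[CH:5]\C`: a carbon-carbon double bond, C5-C6, with a propanoyl group on C6 and a methyl group on C5. The product is `CCC(=O)[C@H:6]1[C@H:3]2O[C@:7](Br)([CH:8]=[CH:4]2)[C@H:5]1C`.

I read the changes off these drawings. C7-C5 and C3-C6 form. C5-C6 drops to a single bond. C7-C8 and C4-C3 drop to single bonds, and C8-C4 rises to a double bond. Bromine stays on C7, and the oxygen now bridges C3 and C7. As drawn, from left to right, this step is a Diels-Alder reaction.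

The saddle point is exo, and there the reacting atoms form a ring of six atoms. The saddle point and the minima on both sides were optimised at B3LYP-D3(BJ)/def2-SVP. Every other level here is a single point on those structures.

Now my questions. How high is the barrier at the level of the optimisation? What does each other level give for this same saddle point? How far does each of those numbers lie from the first? I fix the convention next. Unless something else is named, barriers are counted from the separated molecules and given in electronic energy, in the gas phase, at B3LYP-D3(BJ)/def2-SVP.

My reference number is a barrier of 18.4 kcal/mol in electronic energy above the separated molecules at B3LYP-D3(BJ)/def2-SVP in the gas phase. I go through the other levels one at a time. The calculation gives a barrier of 29.3 kcal/mol in electronic energy above the separated molecules at B3LYP/def2-SVP//B3LYP-D3(BJ)/def2-SVP in the gas phase. Now I change the basis set. This single point comes to a barrier of 22.0 kcal/mol in electronic energy above the separated molecules at B3LYP-D3(BJ)/def2-TZVP//B3LYP-D3(BJ)/def2-SVP in the gas phase. Next I change the functional. Here I get a barrier of 15.2 kcal/mol in electronic energy above the separated molecules at PBE0-D3(BJ)/def2-SVP//B3LYP-D3(BJ)/def2-SVP in the gas phase. Two levels remain, with related names. The first of them has a barrier of 21.0 kcal/mol in electronic energy above the separated molecules at ωB97X-D/def2-SVP//B3LYP-D3(BJ)/def2-SVP in the gas phase. The second has a barrier of 21.2 kcal/mol in electronic energy above the separated molecules at ωB97M-V/def2-TZVP//B3LYP-D3(BJ)/def2-SVP in the gas phase.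

Now I turn to the two ends of the step. What separates the product from the two starting molecules at each level? My reference level has a reaction energy of -9.3 kcal/mol in electronic energy between the separate, relaxed molecules of the two sides at B3LYP-D3(BJ)/def2-SVP in the gas phase. I keep the same order. The next single point yields a reaction energy of 2.3 kcal/mol in electronic energy between the separate, relaxed molecules of the two sides at B3LYP/def2-SVP//B3LYP-D3(BJ)/def2-SVP in the gas phase. After it comes a reaction energy of -5.0 kcal/mol in electronic energy between the separate, relaxed molecules of the two sides at B3LYP-D3(BJ)/def2-TZVP//B3LYP-D3(BJ)/def2-SVP in the gas phase. Then I reach a reaction energy of -17.6 kcal/mol in electronic energy between the separate, relaxed molecules of the two sides at PBE0-D3(BJ)/def2-SVP//B3LYP-D3(BJ)/def2-SVP in the gas phase. The last two entries are a reaction energy of -15.1 kcal/mol in electronic energy between the separate, relaxed molecules of the two sides at ωB97X-D/def2-SVP//B3LYP-D3(BJ)/def2-SVP in the gas phase and a reaction energy of -15.3 kcal/mol in electronic energy between the separate, relaxed molecules of the two sides at ωB97M-V/def2-TZVP//B3LYP-D3(BJ)/def2-SVP in the gas phase.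

Back to the barrier, and to my last question: how far does each level lie from the reference? I take the levels in the same order. From B3LYP-D3(BJ)/def2-SVP to B3LYP/def2-SVP//B3LYP-D3(BJ)/def2-SVP the barrier, counted from the separated molecules, rises by 10.9 kcal/mol; both barriers are in electronic energy in the gas phase. I move on to the change of basis set. From B3LYP-D3(BJ)/def2-SVP to B3LYP-D3(BJ)/def2-TZVP//B3LYP-D3(BJ)/def2-SVP the barrier, counted from the separated molecules, rises by 3.6 kcal/mol; both barriers are in electronic energy in the gas phase. Now the change of functional. From B3LYP-D3(BJ)/def2-SVP to PBE0-D3(BJ)/def2-SVP//B3LYP-D3(BJ)/def2-SVP the barrier, counted from the separated molecules, falls by 3.2 kcal/mol; both barriers are in electronic energy in the gas phase. One of the two related names is next. From B3LYP-D3(BJ)/def2-SVP to ωB97X-D/def2-SVP//B3LYP-D3(BJ)/def2-SVP the barrier, counted from the separated molecules, rises by 2.6 kcal/mol; both barriers are in electronic energy in the gas phase. Then I take the other. From B3LYP-D3(BJ)/def2-SVP to ωB97M-V/def2-TZVP//B3LYP-D3(BJ)/def2-SVP the barrier, counted from the separated molecules, rises by 2.8 kcal/mol; both barriers are in electronic energy in the gas phase.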